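`COC(=O)C[C:8]1([C:4](=O)[N:7]=[N+:1]=[N-:2])CCC1>>COC(=O)C[C:8]1([N:7]=[C:4]=O)CCC1.[N:1]#[N:2]`

`O=[C:4]([N:7]=[N+:1]=[N-:2])[C:8]1(C2OCCO2)CCC1>>[N:2]#[N:1].O=[C:4]=[N:7][C:8]1(C2OCCO2)CCC1`

Taken from left to right as drawn, the one reaction is a Curtius rearrangement and so is the other.

The single change between the two structures is the group on C8: the (methoxycarbonyl)methyl member carries a (methoxycarbonyl)methyl group there, the 1,3-dioxolan-2-yl member a 1,3-dioxolan-2-yl group. On the left-hand side each member is one molecule, an acyl azide: C8, a carbon of a four-membered ring, is bonded to the carbonyl carbon C4, and C4 to the azide chain N7, N1, N2. On the right-hand side stand two molecules, an isocyanate and dinitrogen. The isocyanate has N7 bonded to C8, with C4 between N7 and the oxygen; dinitrogen consists of N1 and N2. The bond changes are common to both members. C8-N7 is a new bond on the right-hand side. C8-C4 and N7-N1 are gone. C4-N7 rises to a double bond, and N1-N2 rises to a triple bond. The changed group stands directly on C8, an atom whose bonds change, on the left-hand side and on the right-hand side alike. In the (methoxycarbonyl)methyl member its methylene carbon is the atom bonded to C8, and the ester carbon stands one bond beyond it; in the 1,3-dioxolan-2-yl member the ring carbon between the two oxygens is bonded to C8.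

Lower means more negative or less positive, and a lower member is named only where the two differ by more than 1.0 kcal/mol; one definition serves both members: right-hand side less left-hand side, taken between the separate, relaxed molecules of the two sides; the same structures, those optimised at B3LYP-D3(BJ)/def2-SVP, are used at both levels; only the level changes; the reaction energies stay electronic and in the gas phase.

The (methoxycarbonyl)methyl member has a reaction energy of -54.0 kcal/mol at M06-2X/def2-TZVP, the 1,3-dioxolan-2-yl member one of -58.0 kcal/mol; the two differ by 4.0 kcal/mol, with the 1,3-dioxolan-2-yl member the lower.

Taken at ωB97M-V/def2-TZVP, the reaction energy is -54.3 kcal/mol in the (methoxycarbonyl)methyl member's case and -58.1 kcal/mol in the 1,3-dioxolan-2-yl member's: the 1,3-dioxolan-2-yl member is lower in reaction energy by 3.8 kcal/mol.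

On paper, the 1,3-dioxolan-2-yl member's reaction forwards and the (methoxycarbonyl)methyl member's backwards add up to an exchange, whose energy is the 1,3-dioxolan-2-yl member's reaction energy less the (methoxycarbonyl)methyl member's.

On going from M06-2X/def2-TZVP to ωB97M-V/def2-TZVP the reaction energy of the (methoxycarbonyl)methyl member shifts by -0.3 kcal/mol, the one of the 1,3-dioxolan-2-yl member by -0.1 kcal/mol; the difference between the two changes by 0.2 kcal/mol, from -4.0 kcal/mol to -3.8 kcal/mol.

For 297 pairs from 203 reactions of the class, the median shift of a reaction energy is 0.2 kcal/mol in size, the median change of a difference 0.1 kcal/mol; eight in ten differences change by 0.3 kcal/mol or less; a lower member is named at M06-2X/def2-TZVP in 143 pairs; at ωB97M-V/def2-TZVP that member stays lower in 138, gives way in none, and the call is too close in 5; this pair is part of that count.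

If the pair is a new one of this class, take the difference as it stands at M06-2X/def2-TZVP and use that value at ωB97M-V/def2-TZVP: eight pairs out of ten stay within 0.3 kcal/mol; of the 143 ranked pairs the ranking survives in 138; the 0.1 kcal/mol of a difference compares with 0.2 kcal/mol for a reaction energy on its own: at least double; what is measured is the change of level, not the error of either level.

Carried over unchanged, this pair's difference would be off by 0.2 kcal/mol, within the 0.3 kcal/mol allowed; the 1,3-dioxolan-2-yl member stays the lower member, at M06-2X/def2-TZVP and at ωB97M-V/def2-TZVP.

How often such an estimate holds was counted on some computed cases of the class; for further cases it may hold less often.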